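`[CH2:8]=[N+:3]=[N-:4].COc1ccccc1[C:6]#[C:2]C`

The alkyne C2-C6 has a different group on each end. C2 carries a methyl group, and C6 carries an aryl ring with a methoxy group on the ring carbon next to the point of attachment. In the diazo partner, C8 is a bare methylene end bonded to N3, which bears the positive formal charge, and N4 is the terminal nitrogen with the negative one.

What do the drawn structures say will happen? The reaction is `[CH2:8]=[N+:3]=[N-:4].COc1ccccc1[C:6]#[C:2]C>>COc1ccccc1[C:6]1=[C:2](C)[CH2:8][N:3]=[N:4]1`. As drawn, from left to right, this step is a 1,3-dipolar cycloaddition of a diazo compound to an alkyne. C8-C2 and N4-C6 form, C8-N3 drops to a single bond, C2-C6 drops to a double bond, and the product ring holds five atoms.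

How high should the barrier be, and how much energy should the step release? The forecaster reasoned that an alkyne with a substituent on each end should be a sluggish partner. It expected the methyl group on C2 to hinder the incoming carbon somewhat. The forecaster judged the diazo compound to be a fairly unreactive partner for an unactivated triple bond. The forecaster reasoned that trading the alkyne pi bond for two strong single bonds should give a strongly negative reaction energy. It expected the new ring and its saturated carbon at C8 to temper this slightly.

Where does the saddle point lie? Throughout, energies are given in electronic energy at ωB97M-V/def2-TZVP//B3LYP-D3(BJ)/def2-SVP in the gas phase and a barrier is counted from the separated molecules, unless something else is named. The calculation finds an 18.8 kcal/mol barrier at ωB97M-V/def2-TZVP//B3LYP-D3(BJ)/def2-SVP in the gas phase, in electronic energy, above the separated molecules. The blind forecast of 21.0 kcal/mol for the barrier in electronic energy above the separated molecules at ωB97M-V/def2-TZVP//B3LYP-D3(BJ)/def2-SVP in the gas phase came out 2.2 kcal/mol too high.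

What happens to that figure as the kind of energy changes? Zero-point energy comes first, with a 20.2 kcal/mol barrier at ωB97M-V/def2-TZVP//B3LYP-D3(BJ)/def2-SVP in the gas phase, in electronic energy with zero-point energy, above the separated molecules. Enthalpy brings a 19.5 kcal/mol barrier at ωB97M-V/def2-TZVP//B3LYP-D3(BJ)/def2-SVP in the gas phase, in enthalpy, above the separated molecules. Harmonic free energy then yields a 32.0 kcal/mol barrier at ωB97M-V/def2-TZVP//B3LYP-D3(BJ)/def2-SVP in the gas phase, in free energy (harmonic, 1 atm), above the separated molecules.

The treatment of low modes after Grimme places each vibration's entropy between that of a harmonic oscillator and that of a free rotor, closer to the rotor the softer the vibration, while zero-point energy and enthalpy stay harmonic. This treatment gives a 32.3 kcal/mol barrier at ωB97M-V/def2-TZVP//B3LYP-D3(BJ)/def2-SVP in the gas phase, in free energy (low modes after Grimme, 1 atm), above the separated molecules.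

The standard state is the remaining choice. The harmonic count now comes to a 30.1 kcal/mol barrier at ωB97M-V/def2-TZVP//B3LYP-D3(BJ)/def2-SVP in the gas phase, in free energy (harmonic, 1 M), above the separated molecules. The Grimme count arrives at a 30.4 kcal/mol barrier at ωB97M-V/def2-TZVP//B3LYP-D3(BJ)/def2-SVP in the gas phase, in free energy (low modes after Grimme, 1 M), above the separated molecules.

From where is the climb counted? The two partners also form a complex, and this minimum offers a second zero. Counting from it gives a 24.2 kcal/mol barrier at ωB97M-V/def2-TZVP//B3LYP-D3(BJ)/def2-SVP in the gas phase, in electronic energy, above the complex of the two partners. The same zero brings a 26.3 kcal/mol barrier at ωB97M-V/def2-TZVP//B3LYP-D3(BJ)/def2-SVP in the gas phase, in free energy (low modes after Grimme, 1 M), above the complex of the two partners. Counted from the complex of the two partners the barrier in electronic energy at B3LYP-D3(BJ)/def2-SVP in the gas phase is 7.1 kcal/mol higher than counted from the separated molecules. Keep basis-set superposition in mind: with a double-zeta basis, partners that sit close use each other's basis functions, so the complex and the saddle point both come out a few kcal/mol too low relative to the separated molecules.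

Where does the step lead? For the energy of the whole step, the blind forecast of -48.0 kcal/mol for the reaction energy in electronic energy between the separate, relaxed molecules of the two sides at ωB97M-V/def2-TZVP//B3LYP-D3(BJ)/def2-SVP in the gas phase came out 7.6 kcal/mol too high. The calculation arrives at a reaction energy of -55.6 kcal/mol at ωB97M-V/def2-TZVP//B3LYP-D3(BJ)/def2-SVP in the gas phase, in electronic energy, between the separate, relaxed molecules of the two sides. The path itself has a reaction energy of -49.1 kcal/mol at ωB97M-V/def2-TZVP//B3LYP-D3(BJ)/def2-SVP in the gas phase, in electronic energy, between the minima at the two ends of the path. The geometry method has a reaction energy of -43.7 kcal/mol at B3LYP-D3(BJ)/def2-SVP in the gas phase, in electronic energy, between the minima at the two ends of the path.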